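`CC(=O)/[CH:5]=[CH:3]/[C:9](C)(C)[O:4][C:7]#[N:1]`

C9 carries two methyl groups and the oxygen O4, and O4 is bound to the cyano carbon C7. C3 stands next to C9 and is joined by a double bond to C5, which bears an acetyl group. The reaction as drawn is `CC(=O)/[CH:5]=[CH:3]/[C:9](C)(C)[O:4][C:7]#[N:1]>>CC(=O)[C@H:5]([CH:3]=[C:9](C)C)[N:1]=[C:7]=[O:4]`. The step drawn here, read from left to right, is a [3,3]-sigmatropic rearrangement of an allylic cyanate or thiocyanate to an isocyanate or isothiocyanate.

What changes between the two sides? N1-C5 forms and O4-C9 breaks. C3-C5 drops to a single bond and N1-C7 drops to a double bond, while C9-C3 rises to a double bond and C7-O4 rises to a double bond. The reacting atoms form a ring of six atoms at the transition state. It is s-cis: the oxygen of the non-reacting carbonyl group on C5 stands on the same side of its bond to C5 as the double bond C3-C5.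

How high should the climb be? The forecaster reasoned that the two methyl groups on C9 would weaken O4-C9 and stabilise the positive charge building there. It reasoned that the nitrogen end would attack C5, mistaking that carbon for the electrophilic end of the alkene, which in this enone is the β carbon C3. From that mistaken premise, the forecaster argued that the acetyl group would polarise the transition state helpfully. The s-cis arrangement and the linear cyano unit should cost some energy in return.

How far down should the product lie? The forecaster judged the change from cyanate to isocyanate to be the governing term. It expected a further gain from the alkene becoming trisubstituted. The loss of conjugation at C5 should work against this. The trade of a tertiary carbon-oxygen bond for a secondary carbon-nitrogen bond should work against it too. The forecaster concluded that the net should stay downhill.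

From where is the climb counted? Energies are given in electronic energy at ωB97M-V/def2-TZVP//B3LYP-D3(BJ)/def2-SVP in the gas phase and a barrier is counted from the reactant at its lowest located minimum, unless something else is named. Counted that way, the calculation arrives at a 16.9 kcal/mol barrier above the reactant at its lowest located minimum, in electronic energy at ωB97M-V/def2-TZVP//B3LYP-D3(BJ)/def2-SVP in the gas phase. The blind forecast of 23.0 kcal/mol for the barrier in electronic energy above the reactant at its lowest located minimum at ωB97M-V/def2-TZVP//B3LYP-D3(BJ)/def2-SVP in the gas phase lies 6.1 kcal/mol over the calculated value.

The minimum at the reactant end of the path is a second starting point. From there the saddle point stands at a 15.9 kcal/mol barrier above the minimum at the reactant end of the path, in electronic energy at ωB97M-V/def2-TZVP//B3LYP-D3(BJ)/def2-SVP in the gas phase.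

What do other levels give for the same structures? On the geometries optimised at B3LYP-D3(BJ)/def2-SVP, the saddle point's and those of the minima on both sides, the barrier in electronic energy above the reactant at its lowest located minimum in the gas phase comes to 10.4 kcal/mol at B3LYP-D3(BJ)/def2-SVP, 20.8 kcal/mol at M06-2X/6-31G(d), 19.5 kcal/mol at M06-2X/def2-TZVP, 15.8 kcal/mol at ωB97X-D/6-311+G(d,p) and 16.9 kcal/mol at ωB97M-V/def2-TZVP. Against the level of the geometries themselves, from B3LYP-D3(BJ)/def2-SVP to M06-2X/6-31G(d)//B3LYP-D3(BJ)/def2-SVP the barrier, counted from the reactant at its lowest located minimum, rises by 10.4 kcal/mol; both barriers are in electronic energy in the gas phase. Likewise, from B3LYP-D3(BJ)/def2-SVP to M06-2X/def2-TZVP//B3LYP-D3(BJ)/def2-SVP the barrier, counted from the reactant at its lowest located minimum, rises by 9.1 kcal/mol; both barriers are in electronic energy in the gas phase. For the third comparison, from B3LYP-D3(BJ)/def2-SVP to ωB97X-D/6-311+G(d,p)//B3LYP-D3(BJ)/def2-SVP the barrier, counted from the reactant at its lowest located minimum, rises by 5.4 kcal/mol; both barriers are in electronic energy in the gas phase.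

Where does the step lead? The path brings a reaction energy that comes to -21.3 kcal/mol between the minima at the two ends of the path, in electronic energy at ωB97M-V/def2-TZVP//B3LYP-D3(BJ)/def2-SVP in the gas phase. The same path carries a reaction energy that comes to -25.5 kcal/mol between the minima at the two ends of the path, in electronic energy at B3LYP-D3(BJ)/def2-SVP in the gas phase. The two species show a reaction energy that comes to -22.7 kcal/mol between the reactant and the product, each at its lowest located minimum, in electronic energy at ωB97M-V/def2-TZVP//B3LYP-D3(BJ)/def2-SVP in the gas phase. The blind forecast of -21.0 kcal/mol for the reaction energy in electronic energy between the reactant and the product, each at its lowest located minimum at ωB97M-V/def2-TZVP//B3LYP-D3(BJ)/def2-SVP in the gas phase lies 1.7 kcal/mol over the calculated value and counts as a hit.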